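Start with what sits on the reacting atoms, as drawn: `C/[CH:5]=[CH:6]\[CH:2]=[CH2:1].C/[N:8]=[CH:7]/c1ccoc1>>C[C@@H:5]1[CH:6]=[CH:2][CH2:1][C@H:7](c2ccoc2)[N:8]1C`. On the diene, C5 carries a methyl group and C1 is a methylene end. On the imine, C7 carries a furan ring and N8 a methyl group. The step drawn here, read from left to right, is a hetero-Diels-Alder reaction of a diene with a heterodienophile. Two bonds form, C1-C7 and C5-N8, and a six-membered ring closes. C1-C2 and C6-C5 each drop to a single bond, C7-N8 drops to a single bond, and C2-C6 rises to a double bond.

How high should the climb be, judged from the structures alone? The forecaster reasoned that the imine would be a poor dienophile. It reasoned that no withdrawing group would activate the carbon-nitrogen double bond. It thought the furan ring and the nitrogen methyl group would both donate electrons. The forecaster expected the frontier orbital gap to be not especially narrow. The forecaster judged that the methyl group would raise the energy of the diene only slightly. And the energy of the whole step? The forecaster reasoned that two pi bonds would be traded for two new sigma bonds, and it expected the step to release energy. It also expected the lost conjugation between imine and furan to temper that release.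

Before any number can answer, its terms must be fixed: what follows is electronic energy at ωB97M-V/def2-TZVP on geometries from B3LYP-D3(BJ)/def2-SVP in the gas phase, with each barrier counted from the separated molecules, wherever nothing else is named. What does the saddle point cost, then? The calculation puts it at a barrier of 29.6 kcal/mol above the separated molecules, in electronic energy at ωB97M-V/def2-TZVP//B3LYP-D3(BJ)/def2-SVP in the gas phase. The blind forecast of 30.0 kcal/mol for the barrier in electronic energy above the separated molecules at ωB97M-V/def2-TZVP//B3LYP-D3(BJ)/def2-SVP in the gas phase came out 0.4 kcal/mol too high, which counts as a hit.

Is that count tied to its starting point? The pair can also begin from the complex it forms. From there the climb comes out as a barrier of 31.3 kcal/mol above the complex of the two partners, in electronic energy at ωB97M-V/def2-TZVP//B3LYP-D3(BJ)/def2-SVP in the gas phase. How far apart do the two zeros lie at the level of the geometries? Counted from the complex of the two partners the barrier in electronic energy at B3LYP-D3(BJ)/def2-SVP in the gas phase is 2.7 kcal/mol higher than counted from the separated molecules. One caution: in a basis of this size each partner borrows the other's basis functions once the two are close, which lowers the complex and the transition state by a few kcal/mol against the separated molecules (basis-set superposition).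

With the geometries left alone, how much hangs on the method? With the saddle point and the minima on both sides kept as optimised at B3LYP-D3(BJ)/def2-SVP, the barrier in electronic energy above the separated molecules in the gas phase comes to 23.2 kcal/mol at B3LYP-D3(BJ)/def2-SVP, 26.6 kcal/mol at M06-2X/6-311+G(d,p), 24.9 kcal/mol at PBE0-D3(BJ)/def2-TZVP, 26.2 kcal/mol at ωB97X-D/def2-SVP and 29.6 kcal/mol at ωB97M-V/def2-TZVP. Method by method, set against B3LYP-D3(BJ)/def2-SVP, M06-2X/6-311+G(d,p)//B3LYP-D3(BJ)/def2-SVP raises the barrier, counted from the separated molecules, by 3.4 kcal/mol; both barriers are in electronic energy in the gas phase. Next, set against B3LYP-D3(BJ)/def2-SVP, PBE0-D3(BJ)/def2-TZVP//B3LYP-D3(BJ)/def2-SVP raises the barrier, counted from the separated molecules, by 1.7 kcal/mol; both barriers are in electronic energy in the gas phase. Last, set against B3LYP-D3(BJ)/def2-SVP, ωB97X-D/def2-SVP//B3LYP-D3(BJ)/def2-SVP raises the barrier, counted from the separated molecules, by 3.0 kcal/mol; both barriers are in electronic energy in the gas phase.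

What does a continuum medium around the molecules do to the climb? In the first pair of models, going from the gas phase to a conductor-like polarizable continuum model of toluene at B3LYP-D3(BJ)/def2-SVP, in electronic energy, raises the barrier, counted from the separated molecules, by 1.2 kcal/mol, and going from the gas phase to the SMD (solvation model based on density) continuum model of toluene at B3LYP-D3(BJ)/def2-SVP, in electronic energy, raises the barrier, counted from the separated molecules, by 1.2 kcal/mol. In the second pair, going from the gas phase to a conductor-like polarizable continuum model of acetonitrile at B3LYP-D3(BJ)/def2-SVP, in electronic energy, raises the barrier, counted from the separated molecules, by 2.2 kcal/mol, and going from the gas phase to the SMD (solvation model based on density) continuum model of acetonitrile at B3LYP-D3(BJ)/def2-SVP, in electronic energy, raises the barrier, counted from the separated molecules, by 1.9 kcal/mol.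

Where does the step lead? The reaction ends at a reaction energy of -31.3 kcal/mol between the separate, relaxed molecules of the two sides, in electronic energy at ωB97M-V/def2-TZVP//B3LYP-D3(BJ)/def2-SVP in the gas phase. The blind forecast of -25.0 kcal/mol for the reaction energy in electronic energy between the separate, relaxed molecules of the two sides at ωB97M-V/def2-TZVP//B3LYP-D3(BJ)/def2-SVP in the gas phase came out 6.3 kcal/mol too high. The path has a reaction energy of -28.1 kcal/mol between the minima at the two ends of the path, in electronic energy at ωB97M-V/def2-TZVP//B3LYP-D3(BJ)/def2-SVP in the gas phase. The geometries' own level gives a reaction energy of -24.6 kcal/mol between the minima at the two ends of the path, in electronic energy at B3LYP-D3(BJ)/def2-SVP in the gas phase.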